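`C[C:7]1=[CH:4][CH2:9][S:10](=O)(=O)[CH2:5][CH:6]=[C:2]1c1ccoc1`

Notes to self, reacting atoms first: S10 carries two oxo oxygens and stands between two methylene carbons, C9 and C5, in the reaction as drawn, `C[C:7]1=[CH:4][CH2:9][S:10](=O)(=O)[CH2:5][CH:6]=[C:2]1c1ccoc1>>C/[C:7]([CH:4]=[CH2:9])=[C:2](\c1ccoc1)[CH:6]=[CH2:5].O=[S:10]=O`. As drawn, from left to right, this step is a cheletropic loss of sulfur dioxide from a 2,7-dihydrothiepine 1,1-dioxide to a hexa-1,3,5-triene whose middle double bond is cis along the chain. In the triene that forms, the chain runs cis through the middle double bond, so the two other groups on that bond, one of them a methyl group, stand cis to each other; whether the bond is labelled E or Z depends only on the priority ranks of its groups. The reactant, `C[C:7]1=[CH:4][CH2:9][S:10](=O)(=O)[CH2:5][CH:6]=[C:2]1c1ccoc1`, is a single seven-membered ring with sulfur as its one heteroatom. Its two ring double bonds are C4-C7 and C2-C6, joined to each other through the C7-C2 single bond. Each methylene carbon sits next to one end of that diene unit: C9 beside C4, C5 beside C6. C7 carries a methyl group and C2 a furan ring, attached through one of its carbons, while C4 and C6 carry one hydrogen each. The product side has two molecules: the open-chain triene `[CH2:9]=[CH:4]/[C:7](C)=[C:2](\[CH:6]=[CH2:5])c1ccoc1` and sulfur dioxide `O=[S:10]=O`, which is S10 with its two oxygens. Two bonds break, C9-S10 and C5-S10, and C9 and C5 become the two methylene ends of the chain. No bond forms between atoms that were apart. C9-C4 rises to a double bond, C7-C2 rises to a double bond and C6-C5 rises to a double bond. C4-C7 drops to a single bond, and C2-C6 drops to a single bond. The methyl group and the furan ring now stand on opposite ends of the new double bond C7-C2. The class is one in which one molecule becomes two; the geometries, the harmonic frequencies and the energies all come from one level, B3LYP-D3(BJ)/def2-SVP in the gas phase; a reaction energy here is the product side's energy less the reactant side's, taken between the separate, relaxed molecules of the two sides; 298.15 K, every species an ideal gas at 1 atm. For this step the calculation gives a reaction energy of 16.8 kcal/mol in electronic energy and of -1.0 kcal/mol in free energy: its correction is -17.8 kcal/mol. By itself the entropy term is -15.1 kcal/mol: each of the two products has translation and rotation of its own, where the one reactant had a single share; the remaining -2.7 kcal/mol of the correction comes from zero-point energy and thermal enthalpy. Over all 8,144 computed steps in which one molecule becomes two, whatever their class, none larger than 24 non-hydrogen atoms, the correction has a median of -15.1 kcal/mol, and four in five lie between -17.1 kcal/mol and -13.3 kcal/mol; where no class is known, take 15.1 kcal/mol off the electronic reaction energy and keep a margin of 2.0 kcal/mol. That margin comes from the steps counted, most of which lose a small molecule, and does not hold for every class: many steps that split a molecule take off about 18 kcal/mol. Within the class, over 137 counted steps, the correction has its median at -18.0 kcal/mol; -18.7 kcal/mol to -17.6 kcal/mol holds four of five; the step told here stands inside that range. To estimate the reaction energy in free energy of a further step of this class, take 18.0 kcal/mol off its electronic reaction energy and allow 0.7 kcal/mol, that range's farthest reach from its median; it is the correction's spread that the margin measures: how accurate the reaction energy is at this level is another matter. Here the rule by the count of molecules yields 1.7 kcal/mol and the calculation -1.0 kcal/mol: a gap of 2.7 kcal/mol, outside that rule's margin of 2.0 kcal/mol. By the class's rule the estimate is 16.8 kcal/mol less 18.0 kcal/mol, or -1.2 kcal/mol: a gap of 0.2 kcal/mol to the computed -1.0 kcal/mol, inside that rule's margin of 0.7 kcal/mol; here the class's rule comes nearer. B3LYP-D3(BJ)/def2-SVP puts this step's electronic reaction energy too low: on the same geometries ωB97M-V/def2-TZVP gives +24.3 kcal/mol. In free energy that makes +6.5 kcal/mol, which is uphill, not downhill.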